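`COC(=O)[N-:1]/[N+:3](C)=[N:4]/C.CO[C:2]#[CH:9]`

The question is what "the barrier" of this step means, given that one saddle point can be quoted as several correct numbers.

The bonds change in a ring of five reacting atoms, N1, N3 and N4 on one partner and C2 and C9 on the other, and the reaction as drawn is `COC(=O)[N-:1]/[N+:3](C)=[N:4]/C.CO[C:2]#[CH:9]>>COC(=O)[N:1]1[N:3](C)[N:4](C)[CH:9]=[C:2]1OC`. N1 carries the ester group, N3 and N4 each carry a methyl group, C2 carries the methoxy group, and C9 keeps its hydrogen. The new bonds N4-C9 and N1-C2 close a ring in the product, C2-C9 drops from a triple to a double bond, and N4-N3, drawn double on the left, drops to a single bond. As drawn, from left to right, this step is a 1,3-dipolar cycloaddition of an azimine to an alkyne.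

Two things are open. In which kind of energy is the barrier quoted, and from which starting point is it counted? How far does the number move when either choice changes?

A reference comes ahead of any number: barriers are counted from the separated molecules; unless something else is named they are given in electronic energy, in the gas phase, at ωB97M-V/def2-TZVP//B3LYP-D3(BJ)/def2-SVP. The step then carries a barrier of 14.8 kcal/mol in electronic energy above the separated molecules at ωB97M-V/def2-TZVP//B3LYP-D3(BJ)/def2-SVP in the gas phase.

The first correction to the bare electronic energy is the zero-point term. With that term the saddle point stands at a barrier of 15.9 kcal/mol in electronic energy with zero-point energy above the separated molecules at ωB97M-V/def2-TZVP//B3LYP-D3(BJ)/def2-SVP in the gas phase. Going from electronic energy to electronic energy with zero-point energy at B3LYP-D3(BJ)/def2-SVP in the gas phase raises the barrier, counted from the separated molecules, by 1.1 kcal/mol.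

Enthalpy is the next kind. The step shows a barrier of 15.3 kcal/mol in enthalpy above the separated molecules at ωB97M-V/def2-TZVP//B3LYP-D3(BJ)/def2-SVP in the gas phase. Going from electronic energy to enthalpy at B3LYP-D3(BJ)/def2-SVP in the gas phase moves the barrier, counted from the separated molecules, by 0.5 kcal/mol, which counts as about the same.

Free energy comes next, with every mode treated as harmonic. Here the calculation finds a barrier of 29.0 kcal/mol in free energy (harmonic, 1 atm) above the separated molecules at ωB97M-V/def2-TZVP//B3LYP-D3(BJ)/def2-SVP in the gas phase. Going from electronic energy to free energy (harmonic, 1 atm) at B3LYP-D3(BJ)/def2-SVP in the gas phase raises the barrier, counted from the separated molecules, by 14.2 kcal/mol.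

The low modes can be handled another way. With that treatment the step has a barrier of 29.3 kcal/mol in free energy (low modes after Grimme, 1 atm) above the separated molecules at ωB97M-V/def2-TZVP//B3LYP-D3(BJ)/def2-SVP in the gas phase. Going from electronic energy to free energy (low modes after Grimme, 1 atm) at B3LYP-D3(BJ)/def2-SVP in the gas phase raises the barrier, counted from the separated molecules, by 14.5 kcal/mol.

The standard state of a free energy for dissolved species is a fixed molar concentration of each of them, which takes the place of a fixed pressure. In the harmonic treatment the barrier comes to a barrier of 27.1 kcal/mol in free energy (harmonic, 1 M) above the separated molecules at ωB97M-V/def2-TZVP//B3LYP-D3(BJ)/def2-SVP in the gas phase. Going from electronic energy to free energy (harmonic, 1 M) at B3LYP-D3(BJ)/def2-SVP in the gas phase raises the barrier, counted from the separated molecules, by 12.3 kcal/mol. With the low modes after Grimme the step carries a barrier of 27.4 kcal/mol in free energy (low modes after Grimme, 1 M) above the separated molecules at ωB97M-V/def2-TZVP//B3LYP-D3(BJ)/def2-SVP in the gas phase. Going from electronic energy to free energy (low modes after Grimme, 1 M) at B3LYP-D3(BJ)/def2-SVP in the gas phase raises the barrier, counted from the separated molecules, by 12.6 kcal/mol.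

So far every count began at the separated molecules. The two partners also form a complex, and that complex is a second starting point. Counted from there, the step has a barrier of 20.1 kcal/mol in electronic energy above the complex of the two partners at ωB97M-V/def2-TZVP//B3LYP-D3(BJ)/def2-SVP in the gas phase. The harmonic free energy from the same start comes out as a barrier of 22.9 kcal/mol in free energy (harmonic, 1 atm) above the complex of the two partners at ωB97M-V/def2-TZVP//B3LYP-D3(BJ)/def2-SVP in the gas phase.

How far apart do the two zeros lie? Counted from the complex of the two partners the barrier in electronic energy at B3LYP-D3(BJ)/def2-SVP in the gas phase is 8.2 kcal/mol higher than counted from the separated molecules. Keep basis-set superposition in mind: with a double-zeta basis, partners that sit close use each other's basis functions, so the complex and the saddle point both come out a few kcal/mol too low relative to the separated molecules.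

Where does the step lead? The path ends at the five-membered ring `COC(=O)N1C(OC)=CN(C)N1C`. The step has a -53.3 kcal/mol reaction energy in electronic energy between the minima at the two ends of the path at B3LYP-D3(BJ)/def2-SVP in the gas phase. The step shows a -54.8 kcal/mol reaction energy in electronic energy between the minima at the two ends of the path at ωB97M-V/def2-TZVP//B3LYP-D3(BJ)/def2-SVP in the gas phase.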